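Look at `C=CC[N:6]=[N+:4]=[N-:7].Fc1cccc([C:1]#[CH:9])c1>>C=CC[n:6]1[n:4][n:7][cH:9][c:1]1-c1cccc(F)c1` and name the bonds you have to make: N6-C1 and N7-C9, two new bonds. The step drawn here, read from left to right, is a 1,3-dipolar cycloaddition of an azide to an alkyne. And what do you have to break? As drawn, no atom leaves its partner; the change inside the two reactants is one of bond order.

Take the molecule on the left, allyl azide. Its three nitrogens form the chain N6, N4, N7. N6 carries the allyl group through a methylene carbon, N4 in the middle bears the formal positive charge, and N7 at the end bears the formal negative charge and has no substituent. The molecule on the right is a terminal alkyne: C1 carries a phenyl ring, C9 carries a hydrogen, and the fluorine on that ring stands meta to the ring carbon bonded to C1.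

What becomes of the drawn bonds? N6-N4 is double in the azide and drops to a single bond. N4-N7 is drawn double in the azide and is a ring bond in the product. C1-C9 is triple in the alkyne and is a ring bond in the product as well.

Which group lands where? The new N6-C1 bond joins the nitrogen bearing the allyl group to the carbon bearing the fluorophenyl ring, which puts those two groups on neighbouring ring atoms. The new N7-C9 bond joins the end nitrogen to the carbon with the hydrogen. The product is a triazole, a five-membered ring with its atoms in the order N6, N4, N7, C9, C1.

No structure was relaxed in a solvent model: each such model acts on the gas-phase geometries as they are; every barrier here is an electronic energy at B3LYP-D3(BJ)/def2-SVP; each barrier stands above the separated molecules. The barrier of this step is 14.1 kcal/mol in a conductor-like polarizable continuum model of acetonitrile, 12.9 kcal/mol in the SMD (solvation model based on density) continuum model of acetonitrile, a shift of -1.2 kcal/mol with the change of model. With 465 steps of this class counted, eight of ten shifts lie from -1.3 kcal/mol to -0.8 kcal/mol, around a median of -1.1 kcal/mol; this step belongs to those counted and lies within that span. Turning to a further step of this class, take 1.1 kcal/mol off the value in the conductor-like model of acetonitrile, and the result estimates that step's barrier in the SMD model of acetonitrile; the margin that goes with the estimate is 0.3 kcal/mol, the span's greatest distance from the median; such a margin leaves each model's own error aside. Carried out on this step, the rule gives 14.1 kcal/mol less 1.1 kcal/mol, that is 13.0 kcal/mol, while the SMD model of acetonitrile gives 12.9 kcal/mol, so that 0.1 kcal/mol lies between the two, inside the margin; with nothing taken off the gap would be 1.2 kcal/mol.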